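What course does the reaction `FC(F)(F)c1cccc(/[CH:3]=[CH:1]\[CH2:6][O:2][C:5]#[N:7])c1>>FC(F)(F)c1cccc([C@@H:3]([N:7]=[C:5]=[O:2])[CH:1]=[CH2:6])c1` take along its path, and how high is its barrier?

In the reactant, C3 carries the aryl ring with its trifluoromethyl group and is joined by a double bond to C1. C1 is joined to the methylene carbon C6, and C6 is bound to O2. O2 is bound in turn to the cyano carbon C5, which carries N7 by a triple bond. In the product, N7 sits on C3, and C5 stands between N7 and O2 in the isocyanate group. As drawn, N7-C3 forms and O2-C6 breaks, while C6-C1 and O2-C5 rise to double bonds, C1-C3 drops to a single bond and C5-N7 drops to a double bond. As drawn, from left to right, this step is a [3,3]-sigmatropic rearrangement of an allylic cyanate or thiocyanate to an isocyanate or isothiocyanate.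

The forecaster reasoned that both changes would pass through a single transition state with no intermediate, and that the path would run in one stage. The forecaster expected the negative charge building on O2 to spread into the cyano fragment as O2-C6 stretched. The forecaster expected the allyl fragment to carry positive charge over C3, C1 and C6, with help from the aryl ring on C3. The forecaster concluded that O2-C6 would change before N7-C3. The forecaster argued that a strongly downhill change should lean to the early side, but that turning the chain into the cyclic arrangement would pull the transition state back to central. The height of the barrier was guessed from the mild conditions such rearrangements were thought to need and from the help the aryl ring should give.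

Now the calculation. The level is B3LYP-D3(BJ)/def2-SVP in the gas phase, the energies are given in electronic energy and a barrier is counted from the minimum at the reactant end of the path, unless something else is named. By bond order is meant the Wiberg bond order in the IAO basis, by charge the IAO charge.

Where does the transition state lie? The transition state lies at 30% of the stretch of the path in which the bonds change. As for its position, the blind forecast that the transition state would be central does not hold: early or late is judged here by the bond orders: on average the two forming and breaking bonds have come 38% of their way at the transition state (early under 40%, late over 60%), which makes it early; the place on the way, in per cent of the stretch, is a second measure.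

How high is the saddle point? The calculation gives an 18.7 kcal/mol barrier above the minimum at the reactant end of the path, in electronic energy at ωB97M-V/def2-TZVP//B3LYP-D3(BJ)/def2-SVP in the gas phase. Beside it stands a 13.7 kcal/mol barrier above the minimum at the reactant end of the path, in electronic energy at B3LYP-D3(BJ)/def2-SVP in the gas phase. The blind forecast of 18.0 kcal/mol for the barrier in electronic energy above the minimum at the reactant end of the path at B3LYP-D3(BJ)/def2-SVP in the gas phase was 4.3 kcal/mol too high.

Which of the two bonds changes first? The blind forecast that O2-C6 would change before N7-C3 along the path holds: along the path O2-C6 changes before N7-C3. O2-C6 has made half of its change by 24% of the stretch of the path in which the bonds change, and N7-C3 has made half of its change by 64% of that stretch.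

How many stages does the path have? The blind forecast that the path would run in one stage holds: along the path the bonds change in one stage.

Take the bonds N7-C3 and O2-C6 once more: at 50% of the stretch of the path in which the bonds change, the electronic energy at B3LYP-D3(BJ)/def2-SVP in the gas phase is 10.8 kcal/mol above the minimum at the reactant end of the path, with N7-C3 at 2.26 Å (bond order 0.32), O2-C6 at 2.35 Å (0.14). Then, for the same two bonds, at 97% of that stretch the energy is -14.6 kcal/mol, with N7-C3 at 1.53 Å (bond order 0.87), O2-C6 at 2.82 Å (0.01).

The point at 97% of that stretch is not the path's end: its energy stands 13.8 kcal/mol above the minimum at the product end of the path. The step has a -28.4 kcal/mol reaction energy between the minima at the two ends of the path, in electronic energy at B3LYP-D3(BJ)/def2-SVP in the gas phase.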